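`C[SiH:9](C)[C:7](c1ncco1)=[O:3]`

A: Look at C7 on the left. It carries the carbonyl oxygen O3, the oxazole ring through the ring carbon between nitrogen and oxygen, and Si9, which bears two methyl groups and a hydrogen. The step as drawn is `C[SiH:9](C)[C:7](c1ncco1)=[O:3]>>C[SiH:9](C)[O:3][C:7]c1ncco1`.

B: And on the right?

A: Si9 sits on O3, and C7 keeps two neighbours, O3 and the ring. Si9-O3 forms and Si9-C7 breaks. The step drawn here, read from left to right, is a 1,2-shift of silicon from carbon to oxygen in an acylsilane.

B: What would one expect from these structures alone?

A: The forecaster reasoned that the carbon left behind would be a carbene, a high-energy species compared with a closed-shell carbonyl compound. It expected a clearly uphill step and a late transition state, with silicon already much closer to O3 than to C7.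

B: And the height of the barrier?

A: The forecaster assumed that generating the carbene would set that height. It pictured the strong affinity of silicon for oxygen paying for the lost silicon-carbon bond.

B: Which bond should move first?

A: The forecaster reasoned that silicon would readily expand its coordination. It thought that the oxygen lone pair would engage silicon while Si9-C7 was still largely intact. Si9-O3 should therefore develop before Si9-C7 finished breaking.

B: And the shape of the path?

A: A single transition state and no intermediate would mean one stage.

B: Then take us along the path.

A: The setting, unless another is named: electronic energy, B3LYP-D3(BJ)/def2-SVP, the gas phase, with a barrier measured from the minimum at the reactant end of the path. Bond orders are Wiberg bond orders in the IAO basis. Look at Si9 with its two neighbours O3 and C7. At 25% of the stretch of the path in which the bonds change, the electronic energy at B3LYP-D3(BJ)/def2-SVP in the gas phase is 38.0 kcal/mol above the minimum at the reactant end of the path, with Si9-O3 at 1.96 Å (bond order 0.32), Si9-C7 at 1.98 Å (0.57).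

B: Where does the transition state lie?

A: The transition state is reached at 34% of the stretch of the path in which the bonds change. For its place, the blind forecast that the transition state would be late does not hold: early or late is judged here by the bond orders: on average the two forming and breaking bonds have come 50% of their way at the transition state (early under 40%, late over 60%), which makes it central; the place on the way, in per cent of the stretch, is a second measure.

B: Do Si9-O3 and Si9-C7 change together or one after the other?

A: Si9-O3 reaches half of its change at 29% of the stretch of the path in which the bonds change. Si9-C7 reaches half of its change at 38% of that stretch. Concerning the sequence, the blind forecast that Si9-O3 would change before Si9-C7 along the path has the numbers leaning in its favour: they put Si9-O3 ahead, though not by enough on every measure for a firm call.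

B: What do Si9-O3 and Si9-C7 look like further along?

A: At 74% of the stretch of the path in which the bonds change, the electronic energy at B3LYP-D3(BJ)/def2-SVP in the gas phase is 35.2 kcal/mol above the minimum at the reactant end of the path, with Si9-O3 at 1.78 Å (bond order 0.59), Si9-C7 at 2.30 Å (0.16). The path goes on beyond the point at 74% of that stretch: the energy there is still 4.0 kcal/mol above the minimum at the product end of the path. The calculation arrives at a 31.2 kcal/mol reaction energy between the minima at the two ends of the path, in electronic energy at B3LYP-D3(BJ)/def2-SVP in the gas phase.

B: How high is the barrier?

A: The calculation finds a barrier that comes to 32.3 kcal/mol above the minimum at the reactant end of the path, in electronic energy at ωB97M-V/def2-TZVP//B3LYP-D3(BJ)/def2-SVP in the gas phase. The path itself has a barrier that comes to 38.4 kcal/mol above the minimum at the reactant end of the path, in electronic energy at B3LYP-D3(BJ)/def2-SVP in the gas phase. The blind forecast of 31.0 kcal/mol for the barrier in electronic energy above the minimum at the reactant end of the path at B3LYP-D3(BJ)/def2-SVP in the gas phase was 7.4 kcal/mol too low.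

B: How many stages does the path have?

A: The blind forecast that the path would run in one stage holds: the path has a single stage.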